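Notes for later me, on one step. Reactant end of the path, all bonds as drawn on the left: the anion `O=[C:4]([CH2:8]C1CCCC1)[N-:3][Br:5]`. C4 is the carbonyl carbon: it carries the oxygen, N3 and the methylene carbon C8. C8 in turn carries a five-membered carbon ring. N3 has two neighbours, C4 and Br5, and bears the formal negative charge. The whole reaction as drawn is `O=[C:4]([CH2:8]C1CCCC1)[N-:3][Br:5]>>O=[C:4]=[N:3][CH2:8]C1CCCC1.[Br-:5]`. The step drawn here, read from left to right, is a Hofmann rearrangement of an N-haloamide anion to an isocyanate and a halide ion.

Reading one side against the other: C8-N3 forms, C8-C4 breaks and N3-Br5 breaks. C4-N3 rises to a double bond. So C8 changes its partner from C4 to N3, and C4 ends up with two double bonds, one to the oxygen and one to N3. Br5 leaves as a bromide ion and takes the negative charge with it. Two species stand on the right, the neutral organic one `O=[C:4]=[N:3][CH2:8]C1CCCC1` and `[Br-]`. The ring and the two hydrogens on C8 appear unchanged on both sides.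

Conventions for all the numbers here. The level is B3LYP-D3(BJ)/ma-def2-SVP (with p functions on hydrogen) in a conductor-like polarizable continuum model of water and the energies are given in electronic energy, unless something else is named; a barrier is counted from the minimum at the reactant end of the path; the geometries were optimised in that medium too. Bond orders are Wiberg bond orders in the IAO basis.

Take the atoms C8, N3, C4 and Br5. In the calculation, at 2% of the stretch of the path in which the bonds change the electronic energy at B3LYP-D3(BJ)/ma-def2-SVP (with p functions on hydrogen) in a conductor-like polarizable continuum model of water is 5.3 kcal/mol above the minimum at the reactant end of the path, with C8-N3 at 2.35 Å (bond order 0.04), C8-C4 at 1.57 Å (0.89), N3-Br5 at 2.16 Å (0.82).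

The next thing to pin down is the height of the step. How high is the barrier? The calculation gives a barrier in electronic energy above the minimum at the reactant end of the path at B3LYP-D3(BJ)/ma-def2-SVP (with p functions on hydrogen) in a conductor-like polarizable continuum model of water that comes to 15.2 kcal/mol. Beside it stands a barrier in electronic energy above the minimum at the reactant end of the path at ωB97M-V/def2-TZVP//B3LYP-D3(BJ)/ma-def2-SVP (with p functions on hydrogen) in a conductor-like polarizable continuum model of water that comes to 18.1 kcal/mol.

Then the place of that summit on the way. Where does the transition state lie? The transition state lies at 41% of the stretch of the path in which the bonds change. Judged by how far the bond changes have come at the transition state, 45% on average (under 40% early, over 60% late), the transition state is central; the per cent of the stretch says where it lies on the way, which is another measure.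

Next, the timing at N3, where one bond is lost and one is made. Do N3-Br5 and C8-N3 change together or one after the other? Along the path N3-Br5 changes before C8-N3. Bond by bond, N3-Br5 is half changed at 33% of the stretch of the path in which the bonds change; C8-C4 is half changed at 47% of that stretch; C8-N3 is half changed at 57% of that stretch. The path has a single stage.

Back to C8-N3, C8-C4 and N3-Br5 on the computed path: at 98% of the stretch of the path in which the bonds change the electronic energy at B3LYP-D3(BJ)/ma-def2-SVP (with p functions on hydrogen) in a conductor-like polarizable continuum model of water is 23.9 kcal/mol below the minimum at the reactant end of the path, with C8-N3 at 1.52 Å (bond order 0.88), C8-C4 at 2.16 Å (0.05), N3-Br5 at 3.19 Å (0.01).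

At 98% of that stretch the path is not yet at its end: the energy there lies 19.5 kcal/mol above the minimum at the product end of the path. The whole step comes with a -43.4 kcal/mol reaction energy in electronic energy between the minima at the two ends of the path at B3LYP-D3(BJ)/ma-def2-SVP (with p functions on hydrogen) in a conductor-like polarizable continuum model of water.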